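`O=[C:4]=[CH:6]/[CH:7]=[CH:9]\[CH:3]=[CH:1]\Cl`

Which bonds change, and what does each reacting atom bear, when the open chain below closes to a ring? As drawn, C4 stands at one end of the chain and carries a doubly bonded oxygen, and C1 stands at the other end and carries a chlorine and a hydrogen: `O=[C:4]=[CH:6]/[CH:7]=[CH:9]\[CH:3]=[CH:1]\Cl>>O=[C:4]1[CH:6]=[CH:7][CH:9]=[CH:3][C@@H:1]1Cl`. The step drawn here, read from left to right, is a six-electron ring closure of a dienylketene to a cyclohexa-2,4-dienone.

The chain runs C4, C6, C7, C9, C3, C1. In the reactant C4 is the ketene carbon, doubly bonded to the oxygen and to C6. C6 bears one hydrogen and is singly bonded to C7. C7-C9 is a double bond, drawn cis, with C6 and C3 on the same side of it. C9-C3 is a single bond. C3-C1 is a double bond, drawn trans, with C9 and the chlorine on opposite sides of it. C7, C9 and C3 each bear one hydrogen. The oxygen and the chlorine are the two atoms on the chain other than carbon and hydrogen.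

In the step, a new bond joins the two ends of the chain: C4-C1 forms. No bond breaks. C4-C6 drops to a single bond. C6-C7 rises to a double bond. C7-C9 drops to a single bond. C9-C3 rises to a double bond. C3-C1 drops to a single bond. The carbon-oxygen double bond at C4 stays as drawn.

The product holds a six-membered ring of carbon atoms, and C4-C1 is the bond that closes it. C4 is now a ketone carbon, bearing the oxygen, C6 and C1. C1 now bears the chlorine, a hydrogen, C4 and C3, four different groups, and it is a stereocentre drawn with one configuration.

Counted from the minimum at the reactant end of the path; in this class one molecule passes through the saddle point; all at B3LYP-D3(BJ)/def2-SVP, geometries and harmonic frequencies too, as an ideal gas at 298.15 K and 1 atm. The Gibbs free energy of activation is the electronic barrier plus the changes in zero-point energy and thermal enthalpy, plus the entropy term, which is minus the temperature times the change in entropy. A correction of +1.3 kcal/mol leads from 7.5 kcal/mol in electronic energy to 8.8 kcal/mol in free energy. One molecule keeps its translation and nearly all its rotation: the entropy term alone comes to +2.2 kcal/mol. Four in five of 53 counted reactions of the class show a correction from +0.6 kcal/mol to +1.2 kcal/mol, median +1.0 kcal/mol; here it lies over that range. What to try on a further reaction of the class: add 1.0 kcal/mol, allow a margin of 0.4 kcal/mol; at least four cases in five stayed inside that. For this reaction the sum is 8.5 kcal/mol, the computed barrier 8.8 kcal/mol: a gap of 0.3 kcal/mol, inside the margin; the margin is the longer of that range's two sides from the median, so a reaction beyond the end nearer the median can still lie inside it.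

How often such an estimate holds was counted on some computed cases of the class; for further cases it may hold less often.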